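What could the forecaster see? It had the structures, the two bonds that change, the level, the medium and the question, and it had no number of the calculation. The reaction as drawn is `n1c(CCCC)n(Cc2ccccc2[N+](=O)[O-])c(CC(=O)O)[c:9]1[Cl:7].C1CCC[NH:4]1>>c1ccc(c(Cn2c(CC(O)=O)[c:9](nc2CCCC)[NH+:4]2CCCC2)c1)[N+]([O-])=O.[Cl-:7]`. The change drawn is an attack by a neutral amine at a chlorine-bearing heteroaryl carbon.

In the substrate C9 carries Cl7 and stands in a five-membered ring, between a ring nitrogen and the carbon that bears the acetic acid side chain. The pyrrolidine brings N4 with its hydrogen. C9-N4 forms and C9-Cl7 breaks. In the product N4 keeps that hydrogen and carries a positive charge, and chloride stands as a separate anion.

How high should the climb be? The forecaster reasoned that no proton moves in this step. It argued that all the charge separation would have to be paid for in the gas phase. The forecaster judged the ring a poor electrophile. It thought the butyl group and the acetic acid side chain would add no real activation. The ring nitrogen next to C9 should help somewhat, since it could take up negative charge. The nitrobenzyl group was expected to withdraw only weakly through its methylene link. The forecaster concluded that disruption of the ring and charge separation would dominate the barrier.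

Where should the two bonds stand at the transition state? The forecaster pictured a late geometry. It reasoned that the nitrogen must bind closely before the poor ring could release chloride. It expected C9-N4 to be nearly formed, somewhat longer than its final length. It expected C9-Cl7 to be stretched well beyond its normal length, with chloride departing in substantial ionic character.

Now the calculation, and the energies. The scale is gas-phase free energy (Grimme's treatment of low modes, 298 K, 1 atm), from the complex of both partners. The neural network potential OrbMol v2 gave the energies and coordinates.

How high is the climb? The step has a 38.6 kcal/mol barrier, and the blind forecast of 45.0 kcal/mol for the barrier proved 6.4 kcal/mol too high. For the reaction as a whole the computation returns a -16.2 kcal/mol reaction energy, from start to end of the path, with the products together as an ion pair. The barrier is counted from a single conformer and arrangement of the partners, and a lower one may exist.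

How far has each bond changed at the saddle point? The charges and the Wiberg bond orders are from GFN2-xTB. The optimised structure shows C9-N4 with a bond order of 0.50 at the saddle point and C9-Cl7 with a bond order of 0.71. Between the partners, the substrate has taken up electron density at the transition state, and the pyrrolidine has given up electron density at the transition state.

What of the forming bond in ångström? The product has C9-N4 of length 1.44 Å at the path's end. The saddle point has C9-N4 measuring 1.80 Å at the saddle, and the guess of 1.70 Å for C9-N4 was 0.10 Å too short.

What of the breaking bond? The reactant has C9-Cl7 measuring 1.72 Å at the reactant end. The saddle point shows C9-Cl7 of length 1.96 Å in the transition structure. The forecast of 2.40 Å for C9-Cl7 was 0.44 Å too long. The potential was trained to match ωB97M-V/def2-TZVPD. The energy of the saddle point was lowered by three tenths of a kcal/mol, a correction fitted to DFT on like steps.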